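`C/[N+:2]([CH2-:1])=[CH:8]/[C:5](C)=[O:4].c1cncc([C:7]#[CH:3])c1`

Two new bonds have to be made, C8-C3 and C1-C7, and none is drawn as broken outright: `C/[N+:2]([CH2-:1])=[CH:8]/[C:5](C)=[O:4].c1cncc([C:7]#[CH:3])c1>>C[N:2]1[CH2:1][C:7](c2cccnc2)=[CH:3][C@H:8]1[C:5](C)=[O:4]`. The step drawn here, read from left to right, is a 1,3-dipolar cycloaddition of an azomethine ylide to an alkyne. The ylide `[CH2-:1]/[N+:2](C)=[CH:8]\[C:5](C)=[O:4]` is an open chain of three heavy atoms, C1, N2 and C8, with a formal positive charge on N2 and a formal negative charge on C1. C1 is a methylene end carrying two hydrogens. N2 carries a methyl group, a single bond to C1 and a double bond to C8. C8 carries one hydrogen and an acetyl group, whose carbonyl carbon is C5 and whose oxygen is O4. The alkyne `[CH:3]#[C:7]c1cccnc1` has a terminal triple bond: C3 carries one hydrogen, and C7 carries a pyridine ring, attached at the position meta to the ring nitrogen. The two molecules join end to end. C8 of the ylide bonds to C3, the alkyne carbon with the hydrogen, and C1 bonds to C7, the alkyne carbon with the pyridine ring. The triple bond C3-C7 becomes a double bond, and the double bond at N2 becomes a single bond. The product `C[C:5](=[O:4])[C@@H:8]1[CH:3]=[C:7](c2cccnc2)[CH2:1][N:2]1C` has a new five-membered ring made of N2, C1, C7, C3 and C8, and it bears no formal charges. C8 is now a stereocentre, drawn as one enantiomer. The two barriers told here count from the separated molecules; in this class two molecules meet at the saddle point; all at B3LYP-D3(BJ)/def2-SVP in the gas phase, the geometries and harmonic frequencies too. The zero-point energy is the vibrational energy left at absolute zero; the saddle point's share less the starting point's is added to the electronic barrier. This step has an electronic barrier of 2.3 kcal/mol; with zero-point energy it stands at 2.9 kcal/mol: a correction of +0.6 kcal/mol. 56 of this class's steps give a median correction of +1.2 kcal/mol; their middle four fifths span +0.9 kcal/mol to +1.5 kcal/mol; the step told here lies under that range. A margin of 0.3 kcal/mol around the electronic barrier plus 1.2 kcal/mol took in at least four in five of these steps: keep it for a further step. This step's own sum, 3.5 kcal/mol, misses the computed 2.9 kcal/mol by 0.6 kcal/mol: outside the margin.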